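Which bonds have to be made and broken in `FC(F)(F)c1cccc(-c2cc[n:2]cc2)c1.[CH2:3]1[O:5][O:6]1>>FC(F)(F)c1cccc(-c2cc[n+:2]([O-:5])cc2)c1.[CH2:3]=[O:6]`? N2-O5 forms, O5-O6 breaks and O5-C3 breaks, while O6-C3 rises to a double bond. The step drawn here, read from left to right, is an oxidation of a pyridine at nitrogen to its N-oxide by a dioxirane. The three-membered ring of C3, O5 and O6 is gone on the right-hand side, where N2 bears a formal positive charge and O5 a formal negative one. The trifluoromethyl group and its benzene ring are drawn alike on both sides.

What has to be known before any energy can be trusted? To begin with, where the structures come from. The saddle point and the minima on both sides were optimised at B3LYP-D3(BJ)/def2-SVP, and every other level here is a single point on those geometries. That leaves three open questions. How high is the saddle point? How much energy does the step release? And how much does each answer depend on the level that delivers it?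

Here the level is B3LYP-D3(BJ)/def2-SVP in the gas phase, energies are told in electronic energy and a barrier is measured from the separated molecules, save where something else is named. For the saddle point, the calculation finds a barrier of 10.6 kcal/mol at B3LYP-D3(BJ)/def2-SVP in the gas phase, in electronic energy, above the separated molecules. The whole step comes out with a reaction energy of -34.8 kcal/mol at B3LYP-D3(BJ)/def2-SVP in the gas phase, in electronic energy, between the separate, relaxed molecules of the two sides.

A sceptic now asks what becomes of these answers under another functional, with the basis set kept. That test is PBE0-D3(BJ)/def2-SVP. Its single points give a barrier of 14.4 kcal/mol at PBE0-D3(BJ)/def2-SVP//B3LYP-D3(BJ)/def2-SVP in the gas phase, in electronic energy, above the separated molecules. For the whole step they give a reaction energy of -33.4 kcal/mol at PBE0-D3(BJ)/def2-SVP//B3LYP-D3(BJ)/def2-SVP in the gas phase, in electronic energy, between the separate, relaxed molecules of the two sides. What is the shift in the barrier? With B3LYP-D3(BJ)/def2-SVP as the reference, PBE0-D3(BJ)/def2-SVP//B3LYP-D3(BJ)/def2-SVP gives a barrier, counted from the separated molecules, that is 3.8 kcal/mol higher, in electronic energy in the gas phase.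

The basis set is still untested. So the next level is PBE0-D3(BJ)/def2-TZVP, which keeps that functional and replaces the basis set. The saddle point now stands at a barrier of 15.0 kcal/mol at PBE0-D3(BJ)/def2-TZVP//B3LYP-D3(BJ)/def2-SVP in the gas phase, in electronic energy, above the separated molecules. The step as a whole has a reaction energy of -30.8 kcal/mol at PBE0-D3(BJ)/def2-TZVP//B3LYP-D3(BJ)/def2-SVP in the gas phase, in electronic energy, between the separate, relaxed molecules of the two sides. And the shift against the geometry's own level? With B3LYP-D3(BJ)/def2-SVP as the reference, PBE0-D3(BJ)/def2-TZVP//B3LYP-D3(BJ)/def2-SVP gives a barrier, counted from the separated molecules, that is 4.4 kcal/mol higher, in electronic energy in the gas phase.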